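Look at the reaction as drawn, class: `CO[c:7]1[cH:4][cH:9]o[cH:3]1.FC[CH:2]=[O:5]>>CO[C:7]1=[CH:4][C@@H:9]2O[C@H:3]1[O:5][C@@H:2]2CF`. What sits on the reacting atoms? In the furan `CO[c:7]1[cH:4][cH:9]o[cH:3]1`, the ring oxygen stands between C3 and C9, and these two carbons are the ends that take up the aldehyde. The methoxy group stands on C7, which is bonded to C3. Two bonds form, C9-C2 and C3-O5. C2-O5 drops to a single bond, and C4-C7 rises to a double bond.

Now the aldehyde. C2 is the carbonyl carbon, and it is bonded to a methylene carbon that holds the group we change. In the fluoro member that group is a fluorine atom, as in `[O:5]=[CH:2]CF`. In the 3,5-difluorophenyl member it is the aryl ring, as in `[O:5]=[CH:2]Cc1cc(F)cc(F)c1`. So the change sits one carbon away from C2, outside the reacting atoms, and the furan stays the same.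

What would you forecast from these structures alone? The forecaster reasoned that a fluorine this close to the carbonyl would pull strongly on it. It reasoned that this pull should make C2 a better acceptor toward C9. The forecaster expected a weaker pull from the 3,5-difluorophenyl group, since the effect would have to pass through the methylene carbon and the ring. The aryl ring might pick up some attractive contact, which would only partly compensate. The forecaster concluded that the fluoro member should have the lower barrier, and it guessed a size for the gap.

Unless something else is named, an energy here is an electronic energy at ωB97M-V/def2-TZVP on geometries from B3LYP-D3(BJ)/def2-SVP in the gas phase and a barrier is counted from the separated molecules. The blind forecast that the fluoro member would have the lower barrier holds: the barrier in electronic energy above the separated molecules at ωB97M-V/def2-TZVP//B3LYP-D3(BJ)/def2-SVP in the gas phase for the 3,5-difluorophenyl member, 21.8 kcal/mol, is higher than that for the fluoro member, 20.7 kcal/mol. In the calculation, the barrier in electronic energy above the separated molecules at ωB97M-V/def2-TZVP//B3LYP-D3(BJ)/def2-SVP in the gas phase of the 3,5-difluorophenyl member lies 1.1 kcal/mol above that of the fluoro member. On the size of that gap, the blind forecast of 1.5 kcal/mol for the gap by which the fluoro member would lie below the other, both barriers taken in electronic energy above the separated molecules at ωB97M-V/def2-TZVP//B3LYP-D3(BJ)/def2-SVP in the gas phase, came out 0.4 kcal/mol too large, which counts as a hit.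

Now you look inside the two transition states. Which bond do you ask about? Start with C9-C2, the bond at the carbon beside the changed group, and then take C3-O5. Bond orders are Wiberg bond orders in the IAO basis, at B3LYP-D3(BJ)/def2-SVP. C9-C2 is further along than C3-O5 at the transition state of the fluoro member, and at the transition state of the 3,5-difluorophenyl member, C9-C2 is further along than C3-O5. Setting the two structures side by side, the two members are about the same in the C9-C2 distance, the C3-O5 distance, the mean share of their change in bond order that the two forming bonds have made and the synchronicity, all at the transition state. Where on the path do they stand? The transition state is central in both members.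

And where does the step end? The reaction energy in electronic energy between the separate, relaxed molecules of the two sides at ωB97M-V/def2-TZVP//B3LYP-D3(BJ)/def2-SVP in the gas phase for the fluoro member, -6.5 kcal/mol, and that for the 3,5-difluorophenyl member, -6.3 kcal/mol, are about the same. One last question: how far does the gap hang on the method? Here the barrier in electronic energy above the separated molecules at B3LYP-D3(BJ)/def2-SVP in the gas phase for the fluoro member, 18.2 kcal/mol, and that for the 3,5-difluorophenyl member, 17.9 kcal/mol, are about the same.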